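`C[C:6]1=[C:7](c2cccc(F)c2)[CH2:8][O:2][S@@:4](=O)[CH2:3]1`

Look at the ring before anything else. It holds six atoms. The two methylene carbons carry the heteroatoms: C3 is bonded to S4, C8 is bonded to O2, and S4 holds one further oxygen besides O2. C6 bears a methyl group, C7 bears a fluorophenyl group, and these two carbons share the ring's double bond. Here is the step as drawn: `C[C:6]1=[C:7](c2cccc(F)c2)[CH2:8][O:2][S@@:4](=O)[CH2:3]1>>C[C:6]([C:7](c1cccc(F)c1)=[CH2:8])=[CH2:3].O=[S:4]=[O:2]`. The step drawn here, read from left to right, is a retro-hetero-Diels-Alder loss of sulfur dioxide from a sultine to a diene.

What changes? C3-S4 breaks, and C8-O2 breaks. C6-C7 drops to a single bond, while C3-C6 and C7-C8 each rise to a double bond. O2-S4 rises to a double bond, which leaves sulfur dioxide.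

What would you expect from the structures alone? The forecaster reasoned that the departing sulfur dioxide was a very stable small molecule with strong sulfur-oxygen double bonds. It reasoned that the carbon-sulfur bond of the ring was fairly weak. Both features should ease the cleavage. The forecaster thought that the methyl and fluorophenyl groups would have a small electronic influence on the forming double bonds. For the reaction energy, the forecaster reasoned that two sigma bonds would be lost, and that two pi bonds plus a strong second sulfur-oxygen double bond would be gained. The products should then sit above the sultine in electronic energy.

How high is the barrier, then? The level is ωB97M-V/def2-TZVP//B3LYP-D3(BJ)/def2-SVP in the gas phase and the energies are given in electronic energy, unless something else is named; a barrier is counted from the reactant at its lowest located minimum. Here the calculation gives a barrier of 22.9 kcal/mol in electronic energy above the reactant at its lowest located minimum at ωB97M-V/def2-TZVP//B3LYP-D3(BJ)/def2-SVP in the gas phase. The blind forecast of 24.0 kcal/mol for the barrier in electronic energy above the reactant at its lowest located minimum at ωB97M-V/def2-TZVP//B3LYP-D3(BJ)/def2-SVP in the gas phase lies 1.1 kcal/mol over the calculated value and counts as a hit.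

Now you can walk through the kinds of energy, one at a time. The first correction brings you to a barrier of 21.3 kcal/mol in electronic energy with zero-point energy above the reactant at its lowest located minimum at ωB97M-V/def2-TZVP//B3LYP-D3(BJ)/def2-SVP in the gas phase. The enthalpy of activation is the heat content of the transition state minus that of the reactant, with vibrations and thermal motion included. For this step you find a barrier of 21.3 kcal/mol in enthalpy above the reactant at its lowest located minimum at ωB97M-V/def2-TZVP//B3LYP-D3(BJ)/def2-SVP in the gas phase. What about the free energy? The harmonic treatment yields a barrier of 21.9 kcal/mol in free energy (harmonic, 1 atm) above the reactant at its lowest located minimum at ωB97M-V/def2-TZVP//B3LYP-D3(BJ)/def2-SVP in the gas phase. Treat the low modes after Grimme and you arrive at a barrier of 21.5 kcal/mol in free energy (low modes after Grimme, 1 atm) above the reactant at its lowest located minimum at ωB97M-V/def2-TZVP//B3LYP-D3(BJ)/def2-SVP in the gas phase. And the standard state? Changing it gives a barrier of 21.5 kcal/mol in free energy (low modes after Grimme, 1 M) above the reactant at its lowest located minimum at ωB97M-V/def2-TZVP//B3LYP-D3(BJ)/def2-SVP in the gas phase. The harmonic counterpart is a barrier of 21.9 kcal/mol in free energy (harmonic, 1 M) above the reactant at its lowest located minimum at ωB97M-V/def2-TZVP//B3LYP-D3(BJ)/def2-SVP in the gas phase.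

Where does the step lead? The path ends with a reaction energy in electronic energy between the minima at the two ends of the path at ωB97M-V/def2-TZVP//B3LYP-D3(BJ)/def2-SVP in the gas phase that comes to 4.7 kcal/mol. The geometry level has a reaction energy in electronic energy between the minima at the two ends of the path at B3LYP-D3(BJ)/def2-SVP in the gas phase that comes to 6.1 kcal/mol. Full separation brings a reaction energy in electronic energy between the separate, relaxed molecules of the two sides at ωB97M-V/def2-TZVP//B3LYP-D3(BJ)/def2-SVP in the gas phase that comes to 10.3 kcal/mol. The blind forecast of 5.0 kcal/mol for the reaction energy in electronic energy between the separate, relaxed molecules of the two sides at ωB97M-V/def2-TZVP//B3LYP-D3(BJ)/def2-SVP in the gas phase lies 5.3 kcal/mol under the calculated value.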